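A: In `N#C[C:3](=[CH2:7])[CH-:5][N+:9]#[C:8]c1cccc(C(F)(F)F)c1>>N#C[C:3]1=[CH:5][N:9]=[C:8](c2cccc(C(F)(F)F)c2)[CH2:7]1` one bond has to be made, C8-C7, and no bond has to be broken. As drawn, C8-N9 goes from triple to double, C3-C7 drops to a single bond and C5-C3 rises to a double bond.

B: What sits on those atoms?

A: The cyano group stands on C3, and C8 carries a phenyl ring with a trifluoromethyl group. C7 is a methylene end. The chain runs C7, C3, C5, N9, C8, so C8-C7 closes a ring. The ring in the product has five atoms.

A: The step drawn here, read from left to right, is a 1,5-electrocyclisation of a C-vinyl nitrile ylide.

B: How long is the forming bond at the transition state, and how far has it come?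

A: Charges are IAO charges and bond orders are Wiberg bond orders in the IAO basis, at B3LYP-D3(BJ)/def2-SVP. The optimised structure has C8-C7 at 2.46 Å at the transition state and C8-C7 at 1.51 Å at the product end of the path. Its bond order gives C8-C7 with a bond order of 0.32 at the transition state, and C8-C7 has covered 24% of the way to its product bond order.

B: What about the bonds of the chain?

A: The same structure has C8-N9 with a bond order of 1.87, C3-C7 with a bond order of 1.51 and C5-C3 with a bond order of 1.27.

B: And C5-N9, drawn single on both sides?

A: In the calculation it stands as C5-N9 with a bond order of 1.42.

B: Where does that put the transition state on the path? Is there any intermediate stage to look for?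

A: The transition state is early, and along the path the bonds change in one stage.

B: Does charge move at the two ends of the new bond?

A: The calculation has C8 with a charge of -0.03 e at the reactant end of the path and C8 with a charge of 0.05 e at the transition state. The methylene end shows C7 with a charge of -0.28 e at the reactant end of the path and C7 with a charge of -0.31 e at the transition state.

B: How high is the climb, and where does the step end?

A: The level is ωB97M-V/def2-TZVP//B3LYP-D3(BJ)/def2-SVP in the gas phase, the energies are given in electronic energy and a barrier is counted from the minimum at the reactant end of the path, unless something else is named. The ring closure has to pass an 8.8 kcal/mol barrier at ωB97M-V/def2-TZVP//B3LYP-D3(BJ)/def2-SVP in the gas phase, in electronic energy, above the minimum at the reactant end of the path. The step ends with a -53.8 kcal/mol reaction energy at ωB97M-V/def2-TZVP//B3LYP-D3(BJ)/def2-SVP in the gas phase, in electronic energy, between the minima at the two ends of the path.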